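`CC(C)[C:6]#[N+:4][N-:8][C:7](C)=[CH2:5]`

Look first at what hangs on the chain. C6 carries an isopropyl group and is triply bonded to N4, which bears the plus charge. N4 is joined to N8, which bears the minus charge. N8 is bonded to C7, and C7 carries a methyl group and a double bond to the terminal methylene carbon C5. The step as drawn is `CC(C)[C:6]#[N+:4][N-:8][C:7](C)=[CH2:5]>>CC(C)[C:6]1=[N:4][N:8]=[C:7](C)[CH2:5]1`.

As drawn, from left to right, this step is a 1,5-electrocyclisation of an N-vinyl nitrile imine.

One new bond is drawn, C6-C5, and no bond is drawn as breaking. In the product, C6, N4, N8, C7 and C5 make a five-membered ring. C6 keeps its isopropyl group, C7 keeps its methyl group, and C5 ends up as a ring methylene between them. C6-N4 drops to a double bond, C7-C5 drops to a single bond, and N8-C7 rises to a double bond.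

The saddle point and the minima on both sides were optimised at B3LYP-D3(BJ)/def2-SVP, and every other level here is a single point on those structures. How high is the barrier to closing C6-C5? How far does that number differ from level to level?

Unless something else is named, barriers are counted from the reactant at its lowest located minimum and given in electronic energy, in the gas phase, at B3LYP-D3(BJ)/def2-SVP.

Start with the dispersion term. At B3LYP-D3(BJ)/def2-SVP, in electronic energy, the D3(BJ) dispersion term lowers the barrier, counted from the reactant at its lowest located minimum, by 1.7 kcal/mol. Next come two changes of basis set. In electronic energy in the gas phase, the change from B3LYP-D3(BJ)/def2-SVP to B3LYP-D3(BJ)/6-31G(d)//B3LYP-D3(BJ)/def2-SVP lowers the barrier, counted from the reactant at its lowest located minimum, by 2.0 kcal/mol. In electronic energy in the gas phase, the change from B3LYP-D3(BJ)/def2-SVP to B3LYP-D3(BJ)/def2-TZVP//B3LYP-D3(BJ)/def2-SVP moves the barrier, counted from the reactant at its lowest located minimum, by 0.8 kcal/mol: the two values count as about the same. A change of functional comes last. In electronic energy in the gas phase, the change from B3LYP-D3(BJ)/def2-SVP to ωB97X-D/def2-TZVP//B3LYP-D3(BJ)/def2-SVP moves the barrier, counted from the reactant at its lowest located minimum, by 0.8 kcal/mol: the two values count as about the same.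

Now the barriers themselves, in that same order of levels, with the geometry's own level at the head. One set of structures, the saddle point and the minima on both sides as optimised at B3LYP-D3(BJ)/def2-SVP, gives a barrier in electronic energy above the reactant at its lowest located minimum in the gas phase of 17.1 kcal/mol at B3LYP-D3(BJ)/def2-SVP, 18.8 kcal/mol at B3LYP/def2-SVP, 15.1 kcal/mol at B3LYP-D3(BJ)/6-31G(d), 16.3 kcal/mol at B3LYP-D3(BJ)/def2-TZVP and 16.3 kcal/mol at ωB97X-D/def2-TZVP.

And how far does the ring product, `CC1=NN=C(C(C)C)C1`, lie from the open chain, `C=C(C)[N-][N+]#CC(C)C`? Here the calculation has a reaction energy of -39.6 kcal/mol at B3LYP-D3(BJ)/def2-SVP in the gas phase, in electronic energy, between the reactant and the product, each at its lowest located minimum. Next in the same order comes a reaction energy of -38.2 kcal/mol at B3LYP/def2-SVP//B3LYP-D3(BJ)/def2-SVP in the gas phase, in electronic energy, between the reactant and the product, each at its lowest located minimum. The two changes of basis set bring a reaction energy of -43.8 kcal/mol at B3LYP-D3(BJ)/6-31G(d)//B3LYP-D3(BJ)/def2-SVP in the gas phase, in electronic energy, between the reactant and the product, each at its lowest located minimum and a reaction energy of -39.6 kcal/mol at B3LYP-D3(BJ)/def2-TZVP//B3LYP-D3(BJ)/def2-SVP in the gas phase, in electronic energy, between the reactant and the product, each at its lowest located minimum. The last entry is a reaction energy of -47.2 kcal/mol at ωB97X-D/def2-TZVP//B3LYP-D3(BJ)/def2-SVP in the gas phase, in electronic energy, between the reactant and the product, each at its lowest located minimum.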